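`FC(F)(F)[C:6]1=[C:5](Br)[C@@H:3]2CC[C@H:1]1[C:8]2=[O:9]>>[O+:9]#[C-:8].FC(F)(F)[C:6]1=[CH:1]CC[CH:3]=[C:5]1Br`

`Fc1ccc([C:5]2=[C:6](C(F)(F)F)[C@H:1]3CC[C@@H:3]2[C:8]3=[O:9])cc1>>[O+:9]#[C-:8].Fc1ccc([C:5]2=[CH:3]CC[CH:1]=[C:6]2C(F)(F)F)cc1`

The two reactions drawn here belong to one class: read from left to right, each is a cheletropic loss of carbon monoxide from a cyclic ketone to a diene.

The single change between the two structures stands on C5: the bromo member has a bromine atom there, and the 4-fluorophenyl member has a benzene ring joined to C5 through one ring carbon, with a fluorine atom on the ring carbon opposite that link. The remainder of the two reactants is identical. Each is a bridged bicyclic ketone whose bridgehead carbons, C1 and C3, are linked by three bridges: the carbonyl carbon C8 with its oxygen O9, the alkene carbons C6 and C5, and two methylene groups. C6, bonded to C1, bears a trifluoromethyl group, and C5 is bonded to C3. In the bromo and 4-fluorophenyl members alike, C3-C8 and C1-C8 break, and no bond forms between atoms that were apart. C8 and O9 leave as carbon monoxide. In the remaining ring, C3-C5 rises to a double bond, C6-C1 rises to a double bond and C5-C6 drops to a single bond; in the carbon monoxide, C8-O9 rises to a triple bond. C5 is the end of neither breaking bond; it is directly bonded to C3, one of the two atoms that lose a bond to C8. Beside carbon monoxide, each member gives a six-membered cyclic diene with two adjacent methylene groups. In that diene the varied group remains on C5, next to the trifluoromethyl group on C6.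

Electronic energy and the gas phase apply to every barrier here; which barrier is the lower is said only for gaps over 1.0 kcal/mol; both members' barriers are counted from the reactant at its lowest located minimum; the geometries come from B3LYP-D3(BJ)/def2-SVP for both levels.

At B3LYP/def2-SVP the barrier is 35.5 kcal/mol for the bromo member and 36.7 kcal/mol for the 4-fluorophenyl member: the two lie 1.2 kcal/mol apart, and the bromo member has the lower barrier.

The bromo member's barrier stands at 34.8 kcal/mol and the 4-fluorophenyl member's at 35.7 kcal/mol at B3LYP-D3(BJ)/def2-SVP: 0.9 kcal/mol apart, and so too close to call.

The bromo member's barrier moves by -0.7 kcal/mol from B3LYP/def2-SVP to B3LYP-D3(BJ)/def2-SVP, the 4-fluorophenyl member's by -1.0 kcal/mol; the gap, the 4-fluorophenyl member's barrier less the bromo member's, goes from +1.2 kcal/mol to +0.9 kcal/mol: a move of 0.3 kcal/mol.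

Over 320 counted pairs, made of 264 reactions of this class, by size, the median move is 1.0 kcal/mol for a barrier and 0.3 kcal/mol for a gap, and eight gaps of ten move by 0.6 kcal/mol or less; 129 of the pairs have a gap that is called at B3LYP/def2-SVP: at B3LYP-D3(BJ)/def2-SVP the order is kept in 110 of these, turned round in none and too close to call in 19; this pair is one of those counted.

Where a further pair of the class comes in, the gap at B3LYP/def2-SVP stands for the gap at B3LYP-D3(BJ)/def2-SVP, give or take 0.6 kcal/mol in eight cases of ten; against a gap's 0.3 kcal/mol, a barrier's own median move is 1.0 kcal/mol: twice as much or more; these numbers are on the change of level alone, not on how true either level is.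

Here the gap moves by 0.3 kcal/mol, which is within the allowance of 0.6 kcal/mol; the bromo member has the lower barrier at B3LYP/def2-SVP; at B3LYP-D3(BJ)/def2-SVP the two are too close to call.

How often such an estimate holds was counted on some computed cases of the class; for further cases it may hold less often.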